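What barrier does this step have in two kinds of calculation, and what carries over to a next step of its class? In the step `C[CH:2](O[C:8](O)=[O:4])[C:3](=O)[OH:7]>>C[CH:2]1O[C:8]1(O)[OH:4].O=[C:3]=[O:7]`, C2 carries a methyl group and a hydrogen and stands between the carboxyl carbon C3 and an oxygen of the carbonate monoester, whose carbon C8 bears a hydroxyl group and the double-bonded O4. What changes in this step is this: a carbon-carbon bond forms, a hydrogen-oxygen bond forms, a carbon-carbon bond breaks, a hydrogen-oxygen bond breaks, a carbon-oxygen single bond becomes a double bond and a carbon-oxygen double bond becomes a single bond; the class of this step holds steps that start from one molecule, taken from two public data sets and computed anew, that share one pattern of such changes with it. The class takes in which changing bonds share an atom and leaves out all else in a structure; in size the members go up to 10 non-hydrogen atoms. The reactant is one molecule bearing two acid groups: the carboxylic acid, with C3 as its carbon and H7 on its hydroxyl oxygen O7, and the carbonate monoester, with C8 as its carbon. On the carboxylic acid side, the C2-C3 bond breaks and the O7-H7 bond breaks; H7 goes over to the carbonyl oxygen O4, where the O4-H7 bond forms. C3-O7 rises to a double bond. C3 leaves with its two oxygens as carbon dioxide, `O=[C:3]=[O:7]`. On the carbonate side, C8-O4 drops to a single bond and the new C2-C8 bond forms. What is new in `C[CH:2]1O[C:8]1(O)[OH:4]` is a ring of three atoms, C2, C8 and the oxygen that already linked them: an epoxide whose C8 bears two hydroxyl groups, one of them with the former H7 on O4. Gas phase, electronic energies, barriers from the minimum at the reactant end of the path; the geometries come from B3LYP-D3(BJ)/def2-SVP. At B3LYP-D3(BJ)/def2-SVP this step's barrier is 60.7 kcal/mol, at ωB97M-V/def2-TZVP 64.1 kcal/mol: a move by +3.4 kcal/mol. The 178 steps of its class computed alike show +4.3 kcal/mol in the median for that change, eight of ten between +1.9 kcal/mol and +7.0 kcal/mol: this step lies inside that span. What carries over to a next step computed alike is the barrier at B3LYP-D3(BJ)/def2-SVP plus the class's median, with an allowance of 2.7 kcal/mol, as an estimate of the barrier at ωB97M-V/def2-TZVP: in the class itself that held for eight of ten or more of the steps. Left as it stands, this step's 60.7 kcal/mol at B3LYP-D3(BJ)/def2-SVP lies 3.4 kcal/mol from its barrier at ωB97M-V/def2-TZVP; the sum with the median, 65.0 kcal/mol, is 0.9 kcal/mol off, within the allowance. This step is itself among the 178 steps counted.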